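`C[C:6](=O)[O:7]/[CH:1]=[N:8]/c1cccc(C(F)(F)F)c1>>C[C:6](=O)[N:8](c1cccc(C(F)(F)F)c1)[CH:1]=[O:7]`

`CC(C)/[N:8]=[CH:1]/[O:7][C:6](C)=O>>CC(C)[N:8]([C:6](C)=O)[CH:1]=[O:7]`

The two reactions drawn here belong to one class: read from left to right, each is a Mumm rearrangement.

The single change between the two structures is the group on N8. The 3-(trifluoromethyl)phenyl member carries a benzene ring there, bonded to N8 through a ring carbon, with a trifluoromethyl group meta to that carbon. The isopropyl member carries an isopropyl group, bonded to N8 through the carbon that bears two methyl groups. The varied group is bonded directly to a reacting atom; the trifluoromethyl group lies beyond it, on the ring. The remainder is common to both reactants: an acetyl group is bonded through its carbonyl carbon, C6, to O7; O7 is bonded to C1, a carbon bearing one hydrogen; and C1 is double-bonded to N8. Each reactant thus joins a carbon-nitrogen double bond to an acetate unit through O7. In both reactions, N8-C6 forms and O7-C6 breaks, which takes the acetyl group from oxygen to nitrogen. C1-N8 drops to a single bond, C1-O7 rises to a double bond, and C1 keeps its hydrogen. Each product is an imide: N8 carries the acetyl group through C6, a formyl group made up of C1 and O7, and the varied group. Each product is an isomer of its reactant, and no atom leaves.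

Both kinds of energy rest on the geometries computed at B3LYP-D3(BJ)/def2-SVP, and the harmonic frequencies are computed there too; two barriers that lie 1.0 kcal/mol or less apart count as too close to call; all barriers here come from one level, B3LYP-D3(BJ)/def2-SVP, in the gas phase; both members' barriers are counted from the reactant at its lowest located minimum; the free energies are for 298.15 K, each molecule taken as an ideal gas at 1 atm.

In electronic energy, the 3-(trifluoromethyl)phenyl member has a barrier of 22.4 kcal/mol and the isopropyl member one of 23.5 kcal/mol: the two lie 1.1 kcal/mol apart, and the 3-(trifluoromethyl)phenyl member has the lower barrier.

In free energy one finds a barrier of 22.4 kcal/mol for the 3-(trifluoromethyl)phenyl member and of 23.4 kcal/mol for the isopropyl member; at 1.0 kcal/mol apart the two are too close to call.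

The 3-(trifluoromethyl)phenyl member's barrier moves by 0.0 kcal/mol from electronic energy to free energy, the isopropyl member's by -0.1 kcal/mol; the gap, the isopropyl member's barrier less the 3-(trifluoromethyl)phenyl member's, goes from +1.1 kcal/mol to +1.0 kcal/mol: a move of 0.1 kcal/mol.

Taking the counted pairs of the class together, 141 pairs of 117 reactions, a single barrier moves by a median of 0.3 kcal/mol, the gap of a pair by a median of 0.3 kcal/mol, signs left aside; eight of ten gaps stay within 0.6 kcal/mol; counted over the 74 pairs whose gap is called in electronic energy: the same order in free energy in 69, the other order in none, too close to call in 5; the count takes in this pair too.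

With a further pair of the class in view, the gap in electronic energy stands for the gap in free energy, give or take 0.6 kcal/mol in eight cases of ten; a single barrier moves no further here than a gap: 0.3 kcal/mol in the median against 0.3 kcal/mol; these numbers are on the change of the kind of energy alone, not on how true the harmonic treatment is.

For this pair the gap's move is 0.1 kcal/mol: within the 0.6 kcal/mol that covers eight cases of ten; the 3-(trifluoromethyl)phenyl member has the lower barrier in electronic energy; in free energy the two are too close to call.

How often such an estimate holds was counted on some computed cases of the class; for further cases it may hold less often.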